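The molecule `CCC(=O)[C:6]1=[CH:11][CH2:13][CH2:5][CH:2]=[C:1]1C` is built on a six-membered carbon ring. A propanoyl group stands on C6 and a methyl group on C1, and these two ring carbons are bonded to each other. C6 carries a double bond to C11, and C1 carries a double bond to C2. Between C11 and C2 lie C13 and C5, two neighbouring methylene carbons, with H13 on C13 and H5 on C5. Neither of these two carbons bears a substituent. The partner `[CH:8]#[CH:4]` is acetylene, with C8 triple-bonded to C4.

The reaction as drawn is `CCC(=O)[C:6]1=[CH:11][CH2:13][CH2:5][CH:2]=[C:1]1C.[CH:8]#[CH:4]>>CCC(=O)[c:6]1[cH:11][cH:13][cH:5][cH:2][c:1]1C.[CH2:8]=[CH2:4]`. As drawn, from left to right, this step is a transfer of two hydrogens from a cyclohexadiene to an alkyne, drawn as one step. Two bonds form, H13-C8 and H5-C4, and two break, H13-C13 and C5-H5. C8-C4 drops to a double bond, while C13-C5, C13-C11 and C5-C2 gain double-bond character. The ring of `CCC(=O)c1ccccc1C` is a benzene ring that still carries the propanoyl and methyl groups, and `C=C` is ethylene.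

How high does the saddle point of this step lie above the two starting molecules? How far does that number move when the same structures are taken to other levels? Unless something else is named, an energy here is an electronic energy at ωB97M-V/def2-TZVP on geometries from B3LYP-D3(BJ)/def2-SVP in the gas phase and a barrier is counted from the separated molecules. The saddle point of this step has a 35.2 kcal/mol barrier in electronic energy above the separated molecules at ωB97M-V/def2-TZVP//B3LYP-D3(BJ)/def2-SVP in the gas phase. The other levels now come in beside it: one set of structures, the saddle point and the minima on both sides as optimised at B3LYP-D3(BJ)/def2-SVP, gives a barrier in electronic energy above the separated molecules in the gas phase of 24.2 kcal/mol at B3LYP-D3(BJ)/def2-SVP, 25.7 kcal/mol at B3LYP-D3(BJ)/6-31G(d), 21.6 kcal/mol at PBE0-D3(BJ)/def2-SVP and 35.2 kcal/mol at ωB97M-V/def2-TZVP. Taking the level of the geometries as the reference, from B3LYP-D3(BJ)/def2-SVP to B3LYP-D3(BJ)/6-31G(d)//B3LYP-D3(BJ)/def2-SVP the barrier, counted from the separated molecules, rises by 1.5 kcal/mol; both barriers are in electronic energy in the gas phase. On the same reference, from B3LYP-D3(BJ)/def2-SVP to PBE0-D3(BJ)/def2-SVP//B3LYP-D3(BJ)/def2-SVP the barrier, counted from the separated molecules, falls by 2.6 kcal/mol; both barriers are in electronic energy in the gas phase.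

Where does the step lead? The step has a reaction energy that comes to -48.9 kcal/mol in electronic energy between the minima at the two ends of the path at ωB97M-V/def2-TZVP//B3LYP-D3(BJ)/def2-SVP in the gas phase. The path shows a reaction energy that comes to -54.4 kcal/mol in electronic energy between the minima at the two ends of the path at B3LYP-D3(BJ)/def2-SVP in the gas phase.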